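The groups at the reacting atoms can be read straight from the drawing: `Fc1ccccc1-c1ccccc1[C:9]1=[CH:10][C:4](=[O:3])[C:5](=[O:6])[O:1]1>>Fc1ccccc1-c1ccccc1[C:9]([CH:10]=[C:4]=[O:3])=[O:1].[C-:5]#[O+:6]`. As drawn, from left to right, this step is a loss of carbon monoxide from a furan-2,3-dione to an alpha-oxoketene. On the left stands one molecule, built on a ring of five atoms: O1, C5, C4, C10 and C9. C5 carries O6 as a carbonyl oxygen and is bonded to the ring oxygen O1, an ester-type link. C4, its neighbour in the ring, carries O3 as a ketone carbonyl and is joined on its other side to C10. C10 has one hydrogen and a double bond to C9. C9 holds the one substituent on the ring, an aryl ring; the ortho position of that aryl ring bears a second aryl ring, which has a fluorine ortho to the link between the two rings. On the right stand two molecules. One is an open chain: the aryl ring on C9, O1 as a ketone oxygen on C9, then C10 with its hydrogen, then C4 with O3 as the ketene end. The other is carbon monoxide, made of C5 and O6, drawn with a formal negative charge on C5 and a formal positive charge on O6. O1-C5 breaks and C5-C4 breaks, which opens the ring. O1-C9 rises to a double bond. C10-C9 drops to a single bond. C4-C10 rises to a double bond. C5-O6 is a double bond on the left and a triple bond on the right. A reaction energy is the difference between the separate, relaxed molecules of the two sides; all energies are electronic energies in the gas phase; the geometries come from B3LYP-D3(BJ)/def2-SVP and stay the same at both levels. From B3LYP/def2-SVP to B3LYP-D3(BJ)/def2-SVP this step's reaction energy goes from 21.5 kcal/mol to 23.0 kcal/mol, a shift of +1.5 kcal/mol. Among the 350 steps counted for this class, the shift has a median of +3.0 kcal/mol, eight of ten from +2.6 kcal/mol to +3.2 kcal/mol; this step, one of those counted, lies under that span. For a further step of this class, the reaction energy at B3LYP-D3(BJ)/def2-SVP is estimated as the one at B3LYP/def2-SVP plus 3.0 kcal/mol; the margin is 0.4 kcal/mol (how far the span above reaches from its median); the margin is on the shift between the two levels alone, not on how accurate either level is. Applied to this step, the rule turns 21.5 kcal/mol into 24.5 kcal/mol (plus 3.0 kcal/mol), where B3LYP-D3(BJ)/def2-SVP gives 23.0 kcal/mol, 1.5 kcal/mol away, outside the margin. B3LYP-D3(BJ)/def2-SVP puts this step's reaction energy too high: on the same geometries ωB97M-V/def2-TZVP gives +15.4 kcal/mol.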